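`O=[S:9]1(=O)[CH2:1][CH:5]=[CH:7][C@H:6]1c1ccc(Br)cc1>>O=[S:9]=O.Brc1ccc(/[CH:6]=[CH:7]/[CH:5]=[CH2:1])cc1`

`O=[S:9]1(=O)[CH2:1][CH:5]=[CH:7][C@@H:6]1C1CC1>>O=[S:9]=O.C1CC1/[CH:6]=[CH:7]/[CH:5]=[CH2:1]`

As drawn, from left to right, either reaction is a cheletropic loss of sulfur dioxide from a 3-sulfolene to a diene.

The two structures differ at one position, the group on C6: the 4-bromophenyl member carries a 4-bromophenyl ring there, the cyclopropyl member a cyclopropyl ring. In each member the reactant is a five-membered ring of one sulfur and four carbons. The ring runs from S9, which bears two oxygens, to the methylene carbon C1, on through the double bond C5-C7 to C6, which bears one hydrogen and the varied group, and back to S9. The reaction as drawn is the same in both members. The bonds C1-S9 and C6-S9 break, and S9 leaves with its two oxygens as sulfur dioxide. No new bond joins atoms that were apart. Among the four carbons, C1-C5 rises to a double bond, C7-C6 rises to a double bond, and C5-C7 drops to a single bond. The varied group sits directly on a reacting atom, C6, which gives up its bond to S9; in the 4-bromophenyl member the bromine stands further off, on the benzene ring, opposite its link to C6. The organic product of each member is an open-chain diene, with a methylene end at C1 and the varied group on C6 at the other end.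

Electronic energy and the level B3LYP-D3(BJ)/def2-SVP hold for every barrier here; either member's barrier starts from the reactant at its lowest located minimum; two barriers that lie 1.0 kcal/mol or less apart count as too close to call; each structure is the one optimised in the gas phase, and the solvent model is laid on it by a single point.

In the gas phase, the 4-bromophenyl member has a barrier of 15.7 kcal/mol and the cyclopropyl member one of 17.2 kcal/mol, a gap of 1.5 kcal/mol with the 4-bromophenyl member as the lower.

For the 4-bromophenyl member the barrier in a conductor-like polarizable continuum model of toluene is 16.2 kcal/mol, for the cyclopropyl member it is 17.6 kcal/mol, a gap of 1.4 kcal/mol with the 4-bromophenyl member as the lower.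

The barriers move by +0.5 kcal/mol for the 4-bromophenyl member and by +0.4 kcal/mol for the cyclopropyl member between the gas phase and the conductor-like model of toluene; with its sign, as the cyclopropyl member's barrier less the 4-bromophenyl member's, the gap reads +1.5 kcal/mol and then +1.4 kcal/mol: a move of 0.1 kcal/mol.

Over 397 counted pairs, made of 293 reactions of this class, a single barrier moves by a median of 0.6 kcal/mol, the gap of a pair by a median of 0.4 kcal/mol, signs left aside; eight of ten gaps keep within 0.8 kcal/mol; where the gap is called in the gas phase, in 225 pairs, the order holds in the conductor-like model of toluene in 197, turns in none and is too close to call in 28; this pair is among those counted.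

For a further pair of this class, take the gap in the gas phase as the estimate of the gap in the conductor-like model of toluene, usually to within 0.8 kcal/mol; a barrier by itself moves by 0.6 kcal/mol in the median, more than a gap (0.4 kcal/mol) but less than twice as far; what is counted is how the change of medium carries through a pair, not the error of the continuum model.

This pair's own move of the gap, 0.1 kcal/mol, lies within the 0.8 kcal/mol of eight in ten; and the order stands: the lower barrier is the 4-bromophenyl member's in the gas phase and in the conductor-like model of toluene.

How often such an estimate holds was counted on some computed cases of the class; for further cases it may hold less often.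

With the geometries unchanged, a better level, ωB97M-V/def2-TZVP, gives gas-phase barriers of 29.4 kcal/mol for the 4-bromophenyl member and 30.5 kcal/mol for the cyclopropyl member.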